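Bonds to make in `C=C[N:4]=[N+:8]=[N-:5].Fc1ccccc1[C:1]#[CH:2]>>C=C[n:4]1[n:8][n:5][cH:2][c:1]1-c1ccccc1F`: N4-C1 and N5-C2. Nothing is drawn as breaking. C1 and C2 are the two alkyne carbons of `[CH:2]#[C:1]c1ccccc1F`: C1 carries the fluorophenyl ring and C2 carries the terminal hydrogen. N4 and N5 are the two ends of the azide chain, with N8 in the middle, so a ring of five atoms closes through N4, N8, N5, C2 and C1. C1-C2 is drawn triple in the alkyne and ends up as a ring bond in the product.

The alkyne stays the same throughout. What changes is the group on N4: one member starts from `C=C[N:4]=[N+:8]=[N-:5]`, the other from `COC[N:4]=[N+:8]=[N-:5]`. The vinyl group joins N4 to a carbon of a carbon-carbon double bond; the methoxymethyl group joins N4 to a methylene carbon that bears the methoxy oxygen. So the change sits directly on an atom that gains a bond.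

Open questions for later me: how high is the barrier in each member? Does the bond at the substituted nitrogen answer to the change? Does the bond at the other end of the chain answer too?

Barrier first. Here the level is ωB97M-V/def2-TZVP//B3LYP-D3(BJ)/def2-SVP in the gas phase, energies are told in electronic energy and a barrier is measured from the separated molecules, save where something else is named. For the barrier itself, from the vinyl member to the methoxymethyl member the barrier in electronic energy above the separated molecules at ωB97M-V/def2-TZVP//B3LYP-D3(BJ)/def2-SVP in the gas phase goes down by 2.6 kcal/mol, from 20.0 kcal/mol to 17.4 kcal/mol.

Now the two saddle points, one bond at a time. Start with the bond at the nitrogen that carries the changed group. In the calculation, N4-C1 at the transition state of the methoxymethyl member, 2.23 Å, is shorter than that bond at the transition state of the vinyl member, 2.27 Å. Then the other new bond: the vinyl member has N5-C2 at 2.09 Å at the transition state of the vinyl member, and the methoxymethyl member has N5-C2 at 2.12 Å at the transition state of the methoxymethyl member. Reading each member's pair on its own, N5-C2 at the transition state of the vinyl member, 2.09 Å, is shorter than N4-C1, 2.27 Å, while N4-C1 at the transition state of the methoxymethyl member, 2.23 Å, is longer than N5-C2, 2.12 Å.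

Next to the distances, bond orders. The bond orders are of Wiberg's kind, in the IAO basis, at B3LYP-D3(BJ)/def2-SVP. How do the two new bonds compare between the members in their progress? The two members are about the same in the share of its change in bond order that N4-C1 has made and the share of its change in bond order that N5-C2 has made, all at the transition state. And where on the path do the saddle points stand? The transition state is early in both members.

At the other end of the step stand `C=Cn1nncc1-c1ccccc1F` and `COCn1nncc1-c1ccccc1F`. For that end, the reaction energy in electronic energy between the separate, relaxed molecules of the two sides at ωB97M-V/def2-TZVP//B3LYP-D3(BJ)/def2-SVP in the gas phase for the methoxymethyl member, -74.7 kcal/mol, is lower than that for the vinyl member, -71.3 kcal/mol. To close, one more pair of barriers: the barrier in electronic energy above the separated molecules at B3LYP-D3(BJ)/def2-SVP in the gas phase for the vinyl member, 13.3 kcal/mol, is higher than that for the methoxymethyl member, 11.4 kcal/mol.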